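`CC(C)[N:1]=[N+:8]=[N-:4].c1cc([C:9]#[CH:5])co1`

On the board we draw a ring of five atoms, N1, N8, N4, C9 and C5, the ring in which the bonds change, and beside it we write the reaction of the 3-furyl member: `CC(C)[N:1]=[N+:8]=[N-:4].c1cc([C:9]#[CH:5])co1>>CC(C)[n:1]1[n:8][n:4][c:9](-c2ccoc2)[cH:5]1`. Let us read it slowly. The azide `CC(C)[N:1]=[N+:8]=[N-:4]` brings the chain N1, N8, N4, with its isopropyl group on N1. The alkyne `[CH:5]#[C:9]c1ccoc1` brings C9 and C5, and C5 carries the hydrogen. Two bonds form, N1-C5 and N4-C9, and they close the ring of the triazole `CC(C)n1cc(-c2ccoc2)nn1`. Every atom of both partners stays in the product. All four members share this much: the same azide, the same five atoms in the new ring, and the same two new bonds.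

What differs from member to member is the group on C9. C9 takes up one of the new bonds, and the varied group stands directly on it. C5, at the other end of the triple bond, keeps its hydrogen in every member.

Let us put the other three alkynes under the first: `[CH:5]#[C:9]C1OCCO1`, `[CH:5]#[C:9]c1ncco1` and `[CH:5]#[C:9]c1ccco1`, which are the 1,3-dioxolan-2-yl, oxazol-2-yl and 2-furyl members. Each of the four groups is a ring of five atoms that holds oxygen. We can sort them in two ways. By the ring as drawn, 3-furyl, 2-furyl and oxazol-2-yl each have two double bonds, and 1,3-dioxolan-2-yl has none. By the ring carbon attached to C9, 3-furyl has only carbon neighbours in the ring, 2-furyl has one oxygen beside that carbon, oxazol-2-yl has an oxygen and a nitrogen, and 1,3-dioxolan-2-yl has two oxygens.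

That is what we can see with a pen. How high is the barrier for each group, and how far apart do the four lie?

Before we write any energy, we fix what the energies mean: unless something else is named, an energy here is an electronic energy at ωB97M-V/def2-TZVP on geometries from B3LYP-D3(BJ)/def2-SVP in the gas phase and a barrier is counted from the complex of the two partners. We set one pair side by side: the barrier in electronic energy above the complex of the two partners at ωB97M-V/def2-TZVP//B3LYP-D3(BJ)/def2-SVP in the gas phase for the 3-furyl member, 22.9 kcal/mol, and that for the 1,3-dioxolan-2-yl member, 22.7 kcal/mol, are about the same. The remaining two stand beside each other on the board: the barrier in electronic energy above the complex of the two partners at ωB97M-V/def2-TZVP//B3LYP-D3(BJ)/def2-SVP in the gas phase for the oxazol-2-yl member, 22.5 kcal/mol, and that for the 2-furyl member, 21.6 kcal/mol, are about the same. Across the series we have a range of 1.3 kcal/mol between the lowest and the highest value of the barrier in electronic energy above the complex of the two partners at ωB97M-V/def2-TZVP//B3LYP-D3(BJ)/def2-SVP in the gas phase in the series.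

Which other quantity changes from member to member? Let us take one at a time, and begin with the reaction energy. In rising order of the reaction energy in electronic energy between the minima at the two ends of the path at ωB97M-V/def2-TZVP//B3LYP-D3(BJ)/def2-SVP in the gas phase: the oxazol-2-yl member, -74.8 kcal/mol; the 1,3-dioxolan-2-yl member, -73.3 kcal/mol, and the 2-furyl member, -73.3 kcal/mol, about the same; the 3-furyl member, -71.4 kcal/mol.

Next we look inside the saddle point. How far have the new bonds come there, and where does the charge sit? We agree on our terms: bond orders are Wiberg bond orders in the IAO basis and charges are IAO charges, at B3LYP-D3(BJ)/def2-SVP. We begin with the place on the path: the transition state is early in all four members.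

Which of the two new bonds has come further? Take the oxazol-2-yl group: N1-C5 has made 24% of its change in bond order at the transition state of the oxazol-2-yl member, and N4-C9 has made 19% of its change in bond order. Among the other groups, N1-C5 and N4-C9 are about equally far along at the transition state of the 1,3-dioxolan-2-yl member, and N1-C5 and N4-C9 are about equally far along at the transition state of the 2-furyl member. At the transition state of the 3-furyl member, N1-C5 and N4-C9 are about equally far along.

Now the charge on the two carbons of the old triple bond, and we start with the carbon that keeps its hydrogen. In rising order of the charge on C5 at the transition state: the 3-furyl member, -0.21 e, and the 1,3-dioxolan-2-yl member, -0.19 e, and the 2-furyl member, -0.19 e, about the same; the oxazol-2-yl member, -0.16 e. The carbon that holds the varied group shows -0.05 e on C9 at the transition state of the 3-furyl member and -0.09 e on C9 at the transition state of the 1,3-dioxolan-2-yl member. Beside these we write -0.09 e on C9 at the transition state of the oxazol-2-yl member and -0.07 e on C9 at the transition state of the 2-furyl member.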